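The bonds at stake in `C/[CH:5]=[CH:4]/[CH+][C:8](c1ccccc1)=[CH2:1]>>C[C@@H:5]1[CH2:1][C+:8](c2ccccc2)C=[CH:4]1` are C1-C5, C1-C8 and C4-C5. The step drawn here, read from left to right, is a 4 pi electrocyclic ring closure of a pentadienyl cation.

What does the reactant hold at these atoms? It is an open-chain cation with five carbons in a row: C1, C8, an unlabelled carbon, C4 and C5. C1 is a methylene end, doubly bonded to C8. C8 bears a phenyl group. The unlabelled carbon stands between C8 and C4, and it bears one hydrogen and the formal positive charge. C4 bears one hydrogen and is doubly bonded to C5, and that double bond is drawn trans. C5 bears one hydrogen and a methyl group.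

Which bonds change, and in what way? The two ends of the five-carbon row, C1 and C5, are the atoms that meet. C1-C5 forms, and it is the one new bond between atoms of the chain. C1-C8 drops to a single bond. C4-C5 drops to a single bond. C1 and C5 each gain one carbon neighbour, while C8 and C4 keep the neighbours they had. Nothing in the drawing breaks.

What is new in the product? A ring of five carbons closes, made up of C1, C5, C4, the unlabelled carbon and C8. C4 now has its double bond to the unlabelled carbon. The formal positive charge now stands on C8, which keeps its phenyl group. C5 is now a stereocentre that bears the methyl group and one hydrogen, and C1 is a ring methylene.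

Electronic energies in the gas phase, barriers from the reactant at its lowest located minimum; both levels on geometries from B3LYP-D3(BJ)/def2-SVP. -0.3 kcal/mol: by so much this step's barrier moves from B3LYP-D3(BJ)/def2-SVP, 7.7 kcal/mol, to ωB97M-V/def2-TZVP, 7.4 kcal/mol. That move has a median of -2.1 kcal/mol in its class (188 steps computed alike) and runs from -4.1 kcal/mol to -0.4 kcal/mol in eight of ten: this step lies over the upper end of that span. For a next step of this class computed alike: add the class's median to the barrier at B3LYP-D3(BJ)/def2-SVP and allow for 2.0 kcal/mol: in eight of ten or more of these steps the sum lay that near the barrier at ωB97M-V/def2-TZVP. This step's own sum, 5.6 kcal/mol, misses its barrier at ωB97M-V/def2-TZVP by 1.8 kcal/mol: within the allowance; the allowance is the longer of the span's two sides, so a step beyond the span's nearer end can still lie within the allowance; without the median added the miss is 0.3 kcal/mol; this step is one of the 188 steps counted.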